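Question: in the rearrangement `C/C=[C:6](N)\[C:2]([OH:5])=[CH:4]/N>>[H]/[O+:5]=[C-:2]/[CH:4](N)/[C:6](N)=C\C`, which bonds change and how high is the barrier of the step?

In the reactant, an open chain of five carbons, C2 bears the hydroxyl group through O5 and is double-bonded to C4. C4 bears an amino group and a hydrogen. C6, bonded to C2, bears a second amino group and is double-bonded to a carbon that carries a methyl group. A carbon-carbon bond forms, a carbon-carbon bond breaks, a carbon-oxygen single bond becomes a double bond and a carbon-carbon double bond becomes a single bond: this step and the other members of its class, steps that start from one molecule, taken from a public data set and computed anew, share this pattern of bonds. The sorting looks at the changing bonds and at which of them share an atom, at nothing beyond in the molecule; the members hold up to 10 non-hydrogen atoms.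

Here the C2-C6 bond breaks and the new C6-C4 bond forms, and in the same step C2-O5 rises to a double bond while C2-C4 drops to a single bond. The carbon C6, with its amino group and its double bond, is therefore attached to C4 in the product. At the saddle point three of the four labelled atoms, C2, C4 and C6, form a ring, and O5 lies outside it. In the product C4 bears four single-bonded partners: its hydrogen, its amino group, C2 and C6. C2 is bonded to O5 and C4 alone and carries a formal negative charge, and O5, with its hydrogen, carries a formal positive charge.

In this class one molecule passes through the saddle point; its barriers here are measured from the minimum at the reactant end of the path, at B3LYP-D3(BJ)/def2-SVP, gas phase, on that level's own geometries and harmonic frequencies. No vibration is ever at rest; what all of them keep at absolute zero is the zero-point energy, and its change enters the barrier. In electronic energy the barrier is 69.3 kcal/mol, with zero-point energy 67.2 kcal/mol: this step's correction comes to -2.1 kcal/mol. Four in five of 65 counted steps of the class show a correction from -2.5 kcal/mol to -1.4 kcal/mol, median -1.9 kcal/mol; this step's correction lies inside that range. On a further step of the class take 1.9 kcal/mol off the electronic barrier and keep a margin of 0.6 kcal/mol: that held in at least four of five counted steps. Applied here the rule yields 67.4 kcal/mol, the calculation 67.2 kcal/mol; that leaves 0.2 kcal/mol, which is inside the margin.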